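`COc1ccc([C:1]2=[C:9](C)[CH2:2][S@:5](=O)[O:4][CH2:8]2)cc1>>COc1ccc([C:1]([C:9](C)=[CH2:2])=[CH2:8])cc1.O=[S:5]=[O:4]`

`C[C:9]1=[C:1](c2c(F)c(F)c(F)c(F)c2F)[CH2:8][O:4][S@:5](=O)[CH2:2]1>>C[C:9]([C:1](c1c(F)c(F)c(F)c(F)c1F)=[CH2:8])=[CH2:2].O=[S:5]=[O:4]`

The two reactions drawn here belong to one class: read from left to right, each is a retro-hetero-Diels-Alder loss of sulfur dioxide from a sultine to a diene.

One group is swapped between these two structures: the aryl ring on C1 is 4-methoxyphenyl in the 4-methoxyphenyl member and pentafluorophenyl in the pentafluorophenyl member. Everything else in the drawing is the same, apart from the configuration at S5, which is the only stereocentre, so its hand does not affect the barriers. Each starting material is a sultine, a ring of six atoms that runs C1, C9, C2, S5, O4, C8 and back to C1. C1 and C9 carry the ring's double bond, C9 bears a methyl group, C2 and C8 are methylene carbons, and S5 carries an oxygen outside the ring as well as its ring oxygen O4. Two bonds break, in both members alike: C2-S5 and C8-O4. No new bond joins atoms that were apart. The double bonds shift in the drawing: C9-C1 drops to a single bond, C2-C9 and C1-C8 each rise to a double bond, and O4-S5 rises to a double bond. The changed group sits on C1. That atom breaks none of its bonds to its neighbours: it stands next to C8, whose bond to O4 breaks, and its ring bonds C9-C1 and C1-C8 change order. The products are sulfur dioxide, made of S5, O4 and the outer oxygen, and a diene with the chain C8, C1, C9, C2, carrying the aryl ring on C1 and the methyl group on C9.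

The zero of both barriers is the reactant at its lowest located minimum; which barrier is the lower is said only for gaps over 1.0 kcal/mol; the barriers are given in electronic energy, in the gas phase; both levels use one set of geometries, optimised at B3LYP-D3(BJ)/def2-SVP.

The barriers at M06-2X/def2-TZVP are 24.1 kcal/mol for the 4-methoxyphenyl member and 25.6 kcal/mol for the pentafluorophenyl member: the 4-methoxyphenyl member has the lower barrier, by 1.5 kcal/mol.

At ωB97M-V/def2-TZVP the calculation gives 23.0 kcal/mol for the 4-methoxyphenyl member and 24.9 kcal/mol for the pentafluorophenyl member, a gap of 1.9 kcal/mol with the 4-methoxyphenyl member as the lower.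

The change from M06-2X/def2-TZVP to ωB97M-V/def2-TZVP moves the 4-methoxyphenyl member's barrier by -1.1 kcal/mol and the pentafluorophenyl member's by -0.7 kcal/mol; the gap between the two, counted as the pentafluorophenyl member's barrier less the 4-methoxyphenyl member's, changes from +1.5 kcal/mol to +1.9 kcal/mol, by 0.4 kcal/mol.

For the 240 pairs counted in this class, which 221 reactions make up, a barrier's move has a median size of 0.3 kcal/mol, a gap's move one of 0.2 kcal/mol, and eight of ten gaps move by no more than 0.5 kcal/mol; 110 of the pairs have a gap that is called at M06-2X/def2-TZVP: at ωB97M-V/def2-TZVP the order is kept in 98 of these, turned round in none and too close to call in 12; the count takes in this pair too.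

If a further pair of this class is in question, take the gap at M06-2X/def2-TZVP as the estimate of the gap at ωB97M-V/def2-TZVP, usually to within 0.5 kcal/mol; a single barrier moves further, though by less than twice as much: 0.3 kcal/mol in the median against 0.2 kcal/mol; none of these numbers says how accurate either level is.

This pair's gap moves by 0.4 kcal/mol, within the allowance of 0.5 kcal/mol; the 4-methoxyphenyl member has the lower barrier at M06-2X/def2-TZVP and at ωB97M-V/def2-TZVP alike: the order holds.

How often such an estimate holds was counted on some computed cases of the class; for further cases it may hold less often.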